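`C/C=[C:6](O)\[C:5]([OH:3])=[CH:1]/N`

Two bonds carry the skeletal change in this step: C6-C1 forms and C5-C6 breaks. In the reactant `C/C=[C:6](O)\[C:5]([OH:3])=[CH:1]/N`, C6 is attached to C5, which bears the hydroxyl oxygen O3 and is drawn with a double bond to C1, the carbon that holds the amino group. In the product `[H]/[O+:3]=[C-:5]\[CH:1](N)/[C:6](O)=C\C`, C6 with its hydroxyl group and its propenyl end stands on C1, and the bond C5-C1 is drawn single. As drawn, C5 is left with two neighbours, C1 and O3, and carries a formal negative charge, while O3 carries a formal positive charge and keeps its hydrogen. The whole is thus a shift of one carbon substituent from C5 to the adjacent C1. At the saddle point C1, C5 and C6 make up a three-membered ring of reacting atoms, and the changing bond to O3 lies outside that ring.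

The saddle point and the minima on both sides of it were optimised at B3LYP-D3(BJ)/def2-SVP in the gas phase; every other level discussed below is a single point on those geometries. What remains open is numerical. How high is the barrier for moving C6 across? What does the product, with its separated formal charges, cost against the reactant? And how much of either answer belongs to the level chosen?

A convention is needed at this point: barriers are counted from the minimum at the reactant end of the path; unless something else is named they are given in electronic energy, in the gas phase, at B3LYP-D3(BJ)/def2-SVP. The optimised structures yield a barrier in electronic energy above the minimum at the reactant end of the path at B3LYP-D3(BJ)/def2-SVP in the gas phase that comes to 68.2 kcal/mol. The product minimum corresponds to a 51.4 kcal/mol reaction energy in electronic energy between the minima at the two ends of the path at B3LYP-D3(BJ)/def2-SVP in the gas phase.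

The nearest relative by name is taken next, and there the single points yield a barrier in electronic energy above the minimum at the reactant end of the path at B3LYP/def2-SVP//B3LYP-D3(BJ)/def2-SVP in the gas phase that comes to 68.1 kcal/mol. Set against the geometry's own level, in electronic energy in the gas phase, the change from B3LYP-D3(BJ)/def2-SVP to B3LYP/def2-SVP//B3LYP-D3(BJ)/def2-SVP moves the barrier, counted from the minimum at the reactant end of the path, by 0.1 kcal/mol, which counts as about the same. The end points at this level are separated by a 51.4 kcal/mol reaction energy in electronic energy between the minima at the two ends of the path at B3LYP/def2-SVP//B3LYP-D3(BJ)/def2-SVP in the gas phase.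

The two remaining levels carry another basis set. With the first of them the calculation finds a barrier in electronic energy above the minimum at the reactant end of the path at M06-2X/def2-TZVP//B3LYP-D3(BJ)/def2-SVP in the gas phase that comes to 67.0 kcal/mol, accompanied by a 51.3 kcal/mol reaction energy in electronic energy between the minima at the two ends of the path at M06-2X/def2-TZVP//B3LYP-D3(BJ)/def2-SVP in the gas phase. For the comparison, in electronic energy in the gas phase, the change from B3LYP-D3(BJ)/def2-SVP to M06-2X/def2-TZVP//B3LYP-D3(BJ)/def2-SVP lowers the barrier, counted from the minimum at the reactant end of the path, by 1.2 kcal/mol.

The last level of the set assigns to the step a barrier in electronic energy above the minimum at the reactant end of the path at ωB97M-V/def2-TZVP//B3LYP-D3(BJ)/def2-SVP in the gas phase that comes to 66.0 kcal/mol. Its value for the two minima is a 48.1 kcal/mol reaction energy in electronic energy between the minima at the two ends of the path at ωB97M-V/def2-TZVP//B3LYP-D3(BJ)/def2-SVP in the gas phase. As to the difference, in electronic energy in the gas phase, the change from B3LYP-D3(BJ)/def2-SVP to ωB97M-V/def2-TZVP//B3LYP-D3(BJ)/def2-SVP lowers the barrier, counted from the minimum at the reactant end of the path, by 2.2 kcal/mol.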